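What could the forecaster see, and what lay out of its sight? It could see the drawn step, the bonds marked to change, the method and the medium, and it could see no number from the calculation. The step as drawn is `CC(=O)OC[C:5]1=[C:4](C(F)(F)F)[CH2:9][S:1](=O)(=O)[CH2:3]1>>CC(=O)OC[C:5]([C:4](C(F)(F)F)=[CH2:9])=[CH2:3].O=[S:1]=O`. As drawn, from left to right, this step is a cheletropic loss of sulfur dioxide from a 3-sulfolene to a diene.

What can anyone read off that drawing? The ring has five atoms: S1, C3, C5, C4 and C9. Sulfur carries two oxygens and is bonded to the two methylene carbons C3 and C9. C3-S1 and C9-S1 break. The sulfur leaves with both oxygens as sulfur dioxide. C4-C5 drops to a single bond, while C9-C4 and C5-C3 rise to double bonds. The trifluoromethyl group stands on C4 and the acetoxymethyl group on C5. Neither group sits on a carbon bonded to sulfur.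

Three questions stand open: how high the barrier stands, how long the two breaking bonds are at the saddle point, and where that saddle point lies along the path. The forecaster reasoned that the cost would lie mainly in stretching two fairly strong carbon-sulfur bonds until the conjugation of the diene would pay it back. It thought that the groups on C4 and C5 would have a mild effect on the barrier, since those carbons would keep their bonds and only change hybridization, though it was mistaken about that change: both carbons are trigonal before and after the step. The forecaster reasoned that the trifluoromethyl group on C4 would stabilise negative, allylic character at the carbon end as C9-S1 lengthened. It expected C9-S1 to be the longer of the two bonds at the saddle point. The plain alkyl-type acetoxymethyl group on C5 should leave C3-S1 less stretched. Both bonds should be clearly breaking in a single concerted fragmentation, and the forecaster concluded that the transition state would be central.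

Each of those expectations now needs a number. A barrier needs its terms stated first: what follows is free energy (low modes after Grimme, 1 atm) at B3LYP-D3(BJ)/def2-TZVP on geometries from B3LYP-D3(BJ)/def2-SVP in the gas phase wherever nothing else is named, with each barrier counted from the minimum at the reactant end of the path. How high is the climb, then? The calculation gives a 25.8 kcal/mol barrier in free energy (low modes after Grimme, 1 atm) above the minimum at the reactant end of the path at B3LYP-D3(BJ)/def2-TZVP//B3LYP-D3(BJ)/def2-SVP in the gas phase. The blind forecast of 33.0 kcal/mol for the barrier in free energy (low modes after Grimme, 1 atm) above the minimum at the reactant end of the path at B3LYP-D3(BJ)/def2-TZVP//B3LYP-D3(BJ)/def2-SVP in the gas phase lies 7.2 kcal/mol over the calculated value. What does the step cost from end to end? The step comes with a 5.1 kcal/mol reaction energy in free energy (low modes after Grimme, 1 atm) between the minima at the two ends of the path at B3LYP-D3(BJ)/def2-TZVP//B3LYP-D3(BJ)/def2-SVP in the gas phase. Does the path pause anywhere on the way? The path has a single stage.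

Now the distances. Each needs its starting value beside it. For the bond to C9 the optimised structure has a C9-S1 distance of 1.84 Å at the reactant end of the path. The saddle point then shows a C9-S1 distance of 2.41 Å at the transition state. The forecast of 2.48 Å for C9-S1 is 0.07 Å longer than the calculated value and counts as a hit. The bond to C3 begins with a C3-S1 distance of 1.83 Å at the reactant end of the path, and the saddle point brings a C3-S1 distance of 2.23 Å at the transition state. The forecast of 2.33 Å for C3-S1 is 0.10 Å longer than the calculated value and counts as a hit.

Can a distance alone tell how much bonding survives? A second measure has to stand beside it. The bond orders are of Wiberg's kind, in the IAO basis and the charges are IAO charges, at B3LYP-D3(BJ)/def2-SVP. The bond order of C3-S1 at the transition state, 0.39, is larger than that of C9-S1, 0.30. Among the carbon-carbon bonds of the ring, the calculation has a C9-C4 bond order of 1.41 at the transition state, a C5-C3 bond order of 1.35 and a C4-C5 bond order of 1.39. What does sulfur itself carry? S1 has a charge of 1.93 e on S1 at the reactant end of the path and then a charge of 1.52 e on S1 at the transition state.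

Where, then, does the saddle point lie between the two ends? C9-S1 stands at 60% of its change in bond order, and C3-S1 stands at 50% of its change in bond order. The two breaking bonds have made 55% of their change in bond order on average, alongside a synchronicity of 0.91 at the transition state. The blind forecast that the transition state would be central holds: the saddle point is central. For steps of this kind the more reliable ωB97M-V/def2-TZVP puts the barrier about 10 kcal/mol higher than B3LYP-D3(BJ)/def2-TZVP does. For steps of this kind ωB97M-V/def2-TZVP puts the reaction energy about 6 kcal/mol higher than B3LYP-D3(BJ)/def2-TZVP does, which would make it about +11 kcal/mol in free energy for this step.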